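Let us start with what is drawn on the board: `[CH2:6]=[N+:4]=[N-:7].C[C:3](C)=[CH:8]C1CCC1>>C[C:3]1(C)[N:7]=[N:4][CH2:6][C@@H:8]1C1CCC1`. On the left stands the diazo compound, with a bare methylene end at C6 bonded to N4, and N7 as the terminal nitrogen. Its partner is an alkene with a double bond between C3 and C8. C3 carries two methyl groups, and C8 carries one hydrogen and a cyclobutyl group. On the right, C6-C8 and N7-C3 are new bonds, and the product holds a five-membered ring with a nitrogen-nitrogen double bond in it.

The step drawn here, read from left to right, is a 1,3-dipolar cycloaddition of a diazo compound to an alkene.

From the structures alone the forecaster reasoned that the alkyl groups would raise the acceptor orbital of the alkene and weaken the main frontier interaction. It expected a nitrogen arriving at the carbon with two methyl groups to pay a price as well. Both effects should push the barrier up from that of the parent case. The forecaster reasoned that trading two pi bonds for two new single bonds and gaining a ring should make the step clearly downhill. It expected the product ring and its quaternary carbon beside the cyclobutyl group to give some of that back.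

Before we write any energy on the board, we fix the setting, unless another is named: electronic energy, ωB97M-V/def2-TZVP//B3LYP-D3(BJ)/def2-SVP, the gas phase, with a barrier measured from the separated molecules. The calculation gives an 18.1 kcal/mol barrier at ωB97M-V/def2-TZVP//B3LYP-D3(BJ)/def2-SVP in the gas phase, in electronic energy, above the separated molecules. Concerning that climb, the blind forecast of 21.0 kcal/mol for the barrier in electronic energy above the separated molecules at ωB97M-V/def2-TZVP//B3LYP-D3(BJ)/def2-SVP in the gas phase came out 2.9 kcal/mol too high.

From where do we count it? The two partners also form a complex at the reactant end of the path. From that minimum we have a 21.9 kcal/mol barrier at ωB97M-V/def2-TZVP//B3LYP-D3(BJ)/def2-SVP in the gas phase, in electronic energy, above the complex of the two partners. We can ask the same of the level that made the geometries. Counted from the complex of the two partners the barrier in electronic energy at B3LYP-D3(BJ)/def2-SVP in the gas phase is 5.3 kcal/mol higher than counted from the separated molecules. One caution: in a basis of this size each partner borrows the other's basis functions once the two are close, which lowers the complex and the transition state by a few kcal/mol against the separated molecules (basis-set superposition).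

Now we hold every structure still and change only the method. Keeping the structures of the saddle point and of the minima on both sides as B3LYP-D3(BJ)/def2-SVP gave them, the barrier in electronic energy above the separated molecules in the gas phase is 14.4 kcal/mol at B3LYP-D3(BJ)/def2-SVP, 17.0 kcal/mol at B3LYP-D3(BJ)/def2-TZVP, 16.1 kcal/mol at PBE0-D3(BJ)/def2-TZVP, 17.4 kcal/mol at ωB97X-D/def2-SVP and 18.1 kcal/mol at ωB97M-V/def2-TZVP. Staying with the same functional, set against B3LYP-D3(BJ)/def2-SVP, B3LYP-D3(BJ)/def2-TZVP//B3LYP-D3(BJ)/def2-SVP raises the barrier, counted from the separated molecules, by 2.6 kcal/mol; both barriers are in electronic energy in the gas phase. For the next method on our list, set against B3LYP-D3(BJ)/def2-SVP, PBE0-D3(BJ)/def2-TZVP//B3LYP-D3(BJ)/def2-SVP raises the barrier, counted from the separated molecules, by 1.7 kcal/mol; both barriers are in electronic energy in the gas phase. And for one more, set against B3LYP-D3(BJ)/def2-SVP, ωB97X-D/def2-SVP//B3LYP-D3(BJ)/def2-SVP raises the barrier, counted from the separated molecules, by 3.0 kcal/mol; both barriers are in electronic energy in the gas phase.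

We put a continuum around the molecules as our final variation. First, the barrier, counted from the separated molecules, rises by 1.1 kcal/mol on the way from the gas phase into a conductor-like polarizable continuum model of acetonitrile, at B3LYP-D3(BJ)/def2-SVP, in electronic energy. Next, the barrier, counted from the separated molecules, moves by 0.3 kcal/mol on the way from the gas phase into the SMD (solvation model based on density) continuum model of acetonitrile, at B3LYP-D3(BJ)/def2-SVP, in electronic energy: the two values count as about the same. Then, the barrier, counted from the separated molecules, moves by 0.7 kcal/mol on the way from the gas phase into a conductor-like polarizable continuum model of toluene, at B3LYP-D3(BJ)/def2-SVP, in electronic energy: the two values count as about the same. Finally, the barrier, counted from the separated molecules, moves by 0.2 kcal/mol on the way from the gas phase into the SMD (solvation model based on density) continuum model of toluene, at B3LYP-D3(BJ)/def2-SVP, in electronic energy: the two values count as about the same.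

Where does the step lead? We write down a -27.9 kcal/mol reaction energy at B3LYP-D3(BJ)/def2-SVP in the gas phase, in electronic energy, between the minima at the two ends of the path. The path ends with a -36.1 kcal/mol reaction energy at ωB97M-V/def2-TZVP//B3LYP-D3(BJ)/def2-SVP in the gas phase, in electronic energy, between the minima at the two ends of the path. We also have a -40.2 kcal/mol reaction energy at ωB97M-V/def2-TZVP//B3LYP-D3(BJ)/def2-SVP in the gas phase, in electronic energy, between the separate, relaxed molecules of the two sides. As for where the step lands, the blind forecast of -34.0 kcal/mol for the reaction energy in electronic energy between the separate, relaxed molecules of the two sides at ωB97M-V/def2-TZVP//B3LYP-D3(BJ)/def2-SVP in the gas phase came out 6.2 kcal/mol too high.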